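The isopropoxy member: `CC(C)O[CH2:1][CH2:5][O:4][CH:8]=[O:9]>>CC(C)O[CH:1]=[CH2:5].[O:4]=[CH:8][OH:9]`

The 4-(methoxycarbonyl)phenyl member: `COC(=O)c1ccc([CH2:1][CH2:5][O:4][CH:8]=[O:9])cc1>>COC(=O)c1ccc([CH:1]=[CH2:5])cc1.[O:4]=[CH:8][OH:9]`

Taken from left to right as drawn, each of the two reactions is an ester pyrolysis (syn elimination of an acid from a carboxylic or carbonic ester).

One swap separates the two reactions: the group on C1 is isopropoxy in the isopropoxy member and 4-(methoxycarbonyl)phenyl in the 4-(methoxycarbonyl)phenyl member. Left-hand side, in each member: one molecule, a formate ester. C1 carries the group and H1 and is joined to C5; C5 carries O4; O4 is joined to the formyl carbon C8, and C8 is double-bonded to O9. Right-hand side, in each member: two molecules. One is the alkene with C1 and C5 as its double-bonded carbons; the other is formic acid, made up of O4, C8, O9 and H1.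

Bond changes, the same for both members. New on the right: H1-O9 forms. Gone from the left: H1-C1 breaks and C5-O4 breaks, and the loss of C5-O4 is what splits the one molecule into two. C1-C5 rises to a double bond, O4-C8 rises to a double bond, and C8-O9 drops to a single bond.

Where the group sits: on C1 on both sides, directly on an atom whose bonds change. In the isopropoxy member, the group's oxygen is the atom bound to C1. In the 4-(methoxycarbonyl)phenyl member, a carbon of the six-membered benzene ring is bound to C1. The methoxycarbonyl group stands para to that carbon, further off.

Neither the kind of energy nor the medium changes: each number is an electronic reaction energy in the gas phase; right-hand side less left-hand side, taken between the separate, relaxed molecules of the two sides: that is either member's reaction energy; the same structures, those optimised at B3LYP-D3(BJ)/def2-SVP, are used at both levels; a difference of 1.0 kcal/mol or less is too close to call; above that, the lower reaction energy is the more negative or less positive one.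

At B3LYP/def2-SVP, 11.6 kcal/mol is computed as the reaction energy of the isopropoxy member, 13.0 kcal/mol as that of the 4-(methoxycarbonyl)phenyl member, so that the isopropoxy member lies 1.4 kcal/mol lower.

The isopropoxy member's reaction energy at B3LYP-D3(BJ)/def2-SVP amounts to 15.6 kcal/mol, the 4-(methoxycarbonyl)phenyl member's to 17.5 kcal/mol, so that the isopropoxy member lies 1.9 kcal/mol lower.

The difference, the 4-(methoxycarbonyl)phenyl member's reaction energy less the isopropoxy member's, is itself a reaction energy: that of a formal exchange, the 4-(methoxycarbonyl)phenyl member's reaction run forwards and the isopropoxy member's run backwards.

Between B3LYP/def2-SVP and B3LYP-D3(BJ)/def2-SVP the shifts in reaction energy are +4.0 kcal/mol for the isopropoxy member, +4.5 kcal/mol for the 4-(methoxycarbonyl)phenyl member; with its sign, the difference is +1.4 kcal/mol before and +1.9 kcal/mol after the change, 0.5 kcal/mol apart.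

For 204 counted pairs from 220 reactions of the class, signs aside, the median is 4.7 kcal/mol for a reaction energy's shift and 0.4 kcal/mol for a difference's change, and 1.3 kcal/mol bounds the change in eight pairs out of ten; ranking is possible at B3LYP/def2-SVP for 129 pairs: at B3LYP-D3(BJ)/def2-SVP the ranking comes out the same in 117, opposite in none, too close to call in 12; this pair is one of the pairs counted for the class.

If a further pair from the class is to be judged, take the difference as it stands at B3LYP/def2-SVP and use that value at B3LYP-D3(BJ)/def2-SVP: eight pairs out of ten stay within 1.3 kcal/mol; of the 129 ranked pairs the ranking survives in 117; for a single reaction energy the median shift is 4.7 kcal/mol: at least twice a difference's 0.4 kcal/mol; the counts compare one setting with the other and give no verdict on either level.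

Held against that rule, this pair's difference changes by 0.5 kcal/mol, within the rule's 1.3 kcal/mol; the ranking is the same both times: the isopropoxy member lies lower at B3LYP/def2-SVP and at B3LYP-D3(BJ)/def2-SVP.

How often such an estimate holds was counted on some computed cases of the class; for further cases it may hold less often.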